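`C[N-:7][N+:1]#[C:9]C(F)(F)F.C1CC1[C:4]#[CH:6]`

The bonds to be made and broken run between the labelled atoms N7, N1, C9, C4 and C6 of `C[N-:7][N+:1]#[C:9]C(F)(F)F.C1CC1[C:4]#[CH:6]>>C[n:7]1[n:1][c:9](C(F)(F)F)[cH:6][c:4]1C1CC1`. The step drawn here, read from left to right, is a 1,3-dipolar cycloaddition of a nitrile imine to an alkyne.

Two bonds have to form: C9-C6 and N7-C4. Nothing in the drawing breaks outright; three bonds among the reacting atoms change their order. C9-N1 is a triple bond in the nitrile imine and drops to a double bond. C6-C4 is a triple bond in the alkyne and drops to a double bond. N1-N7 is drawn as a single bond in the nitrile imine, where it joins the two nitrogens.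

The nitrile imine offers a chain of three reacting atoms: N7, N1 and C9. N7 carries a methyl group and the formal negative charge. N1 stands between N7 and C9, carries the formal positive charge and has no substituent. C9, at the other end of the chain, carries a trifluoromethyl group. The alkyne is terminal: C6 carries one hydrogen, and C4 carries a cyclopropyl group, a three-membered carbon ring attached to C4 through a single bond.

The drawing pairs the ends in one particular way. C9, with its trifluoromethyl group, meets C6, the alkyne carbon with the hydrogen. N7, with its methyl group, meets C4, the alkyne carbon with the cyclopropyl group.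

The product is a pyrazole, with a new five-membered ring. In it the methyl-bearing N7 is bonded directly to the cyclopropyl-bearing C4. The formal charges on N7 and N1 are gone.

Electronic energies in the gas phase, barriers from the separated molecules; both levels on geometries from B3LYP-D3(BJ)/def2-SVP. Between B3LYP/def2-SVP and B3LYP-D3(BJ)/def2-SVP this step's barrier moves by -5.8 kcal/mol: from 9.2 kcal/mol to 3.4 kcal/mol. Eight of ten of the 103 steps of its class computed alike show a move between -7.5 kcal/mol and -4.8 kcal/mol, with a median of -5.8 kcal/mol: this step lies inside that span. The barrier at B3LYP/def2-SVP with the class's median added came within 1.7 kcal/mol of the barrier at B3LYP-D3(BJ)/def2-SVP in eight of ten or more of these steps: allow for as much on a next step of the class. Held against this step: the sum, 3.4 kcal/mol, lies 0.0 kcal/mol from the barrier at B3LYP-D3(BJ)/def2-SVP, 3.4 kcal/mol: inside the allowance.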